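I begin at the reactant end of the path. Two separate molecules stand there, and I want the whole step in front of me. The reaction as drawn is `Fc1ccc([N:1]=[N+:4]=[N-:7])cc1.Cl[C:6]#[CH:8]>>Fc1ccc(-[n:1]2[n:4][n:7][cH:8][c:6]2Cl)cc1`.

The step drawn here, read from left to right, is a 1,3-dipolar cycloaddition of an azide to an alkyne.

I read the left side now. The nitrogen chain runs N1, N4, N7. N1 carries the benzene ring, and the fluorine sits opposite N1 on that ring. N4 bears a formal plus charge. N7 bears a formal minus charge. The second molecule has two carbons. C6 carries the chlorine, C8 carries the hydrogen, and a triple bond joins C6 and C8. The chlorine lets me tell the two carbons apart.

Now the right side. The product holds a new five-membered ring. I walk round it: N1, N4, N7, C8, C6, and back to N1. The chlorine stays on C6. The hydrogen stays on C8. The benzene ring stays on N1. The formal charges on N4 and N7 are gone. So N1 has to bind C6, and N7 has to bind C8. Two bonds form: N1-C6 and N7-C8. The links N1-N4, N4-N7 and C6-C8 stay in place as parts of the ring. I commit to tracking the two new bonds along the path.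

I fix what my numbers mean. Unless something else is named, barriers are counted from the complex of the two partners and given in electronic energy, in the gas phase, at B3LYP-D3(BJ)/def2-SVP. By bond order is meant the Wiberg bond order in the IAO basis.

Now I walk the path, with my eye on N1-C6 and N7-C8. 24% into the stretch of the path in which the bonds change, the electronic energy at B3LYP-D3(BJ)/def2-SVP in the gas phase stands at 19.5 kcal/mol above the complex of the two partners; N1-C6 is 2.28 Å long (bond order 0.21), N7-C8 is 2.20 Å long (0.26).

Where does the transition state lie? 28% of the stretch of the path in which the bonds change lies before the transition state.

How high does the saddle point stand? The calculation finds a 19.7 kcal/mol barrier in electronic energy above the complex of the two partners at B3LYP-D3(BJ)/def2-SVP in the gas phase. Beside it I set a 24.1 kcal/mol barrier in electronic energy above the complex of the two partners at ωB97M-V/def2-TZVP//B3LYP-D3(BJ)/def2-SVP in the gas phase.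

How far have the new bonds come at the transition state? The two forming bonds have made 21% of their change in bond order at the transition state, on average: by that measure (under 40% early, over 60% late) it is early; where it lies on the way, in per cent of the stretch, is another measure. Along the path the bonds change in one stage.

Now the other side of the saddle point, and again N1-C6 and N7-C8. 96% into the stretch of the path in which the bonds change, the electronic energy at B3LYP-D3(BJ)/def2-SVP in the gas phase stands at 53.7 kcal/mol below the complex of the two partners; N1-C6 is 1.50 Å long (bond order 1.10), N7-C8 is 1.41 Å long (1.26). The path goes on beyond the point at 96% of that stretch: the energy there is still 14.0 kcal/mol above the minimum at the product end of the path. The step as drawn comes to a reaction energy of -67.7 kcal/mol in electronic energy between the minima at the two ends of the path at B3LYP-D3(BJ)/def2-SVP in the gas phase.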